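Student: In `CC(=O)N(C)[C:1]1=[C:4](C)[CH2:5][N:8]=[N:7][CH2:9]1>>CC(=O)N(C)[C:1]([C:4](C)=[CH2:5])=[CH2:9].[N:8]#[N:7]`, which bonds have to be made and broken, and what barrier does the calculation give for the step?

Tutor: Start with the bonds. C5-N8 and C9-N7 break. C5-C4 rises to a double bond, C1-C9 rises to a double bond, N7-N8 rises to a triple bond, and C4-C1 drops to a single bond. No pair of atoms that starts apart ends up bonded. As drawn, from left to right, this step is a retro-Diels-Alder loss of dinitrogen from a 3,6-dihydropyridazine to a diene.

Now look at the reactant, `CC(=O)N(C)[C:1]1=[C:4](C)[CH2:5][N:8]=[N:7][CH2:9]1`. It is a six-membered ring of four carbons and two nitrogens, running C1, C4, C5, N8, N7, C9 and back to C1. Two double bonds stand in it, C4-C1 and N7-N8, on opposite sides of the ring. A methylene carbon lies on either side between them: C5 joins C4 to N8, and C9 joins C1 to N7. Each of these two carbons carries two hydrogens beyond its ring bonds. N7 and N8 carry no substituent at all. Two groups stand on the ring, both on the carbon-carbon double bond. C4 bears a methyl group. C1 bears an amide nitrogen, which in turn carries a methyl group and an acetyl group. The bonds within these two groups stay as drawn. The two bonds that break have different surroundings: C5-N8 starts from the methylene carbon next to C4, and C9-N7 from the methylene carbon next to C1.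

What is new in the product `[CH2:5]=[C:4](C)[C:1](=[CH2:9])N(C)C(C)=O` is an open chain in place of the ring: C5 and C9 are now terminal methylene ends, doubly bonded to C4 and C1, and the two nitrogens have gone off as `N#N`.

Geometries from B3LYP-D3(BJ)/def2-SVP; on them electronic energies in the gas phase, barriers from the reactant at its lowest located minimum. At B3LYP-D3(BJ)/def2-SVP this step's barrier is 11.3 kcal/mol, at B3LYP-D3(BJ)/def2-TZVP 9.7 kcal/mol: a move by -1.6 kcal/mol. That move has a median of -1.7 kcal/mol in its class (326 steps computed alike) and runs from -2.0 kcal/mol to -1.2 kcal/mol in eight of ten: this step lies inside that span. The barrier at B3LYP-D3(BJ)/def2-SVP with the class's median added came within 0.5 kcal/mol of the barrier at B3LYP-D3(BJ)/def2-TZVP in eight of ten or more of these steps: allow for as much on a next step of the class. For this step too the sum came within the allowance: 9.6 kcal/mol, 0.1 kcal/mol from its barrier at B3LYP-D3(BJ)/def2-TZVP.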